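`C1CC1[C:2]#[N+:5][O-:9].COC[C:4]#[CH:7]`

When four reactions differ in nothing but the one group on C4, which other quantity changes along with the barrier? Let us draw one member and work outward from it. Here is the methoxymethyl member as a labelled reaction: `C1CC1[C:2]#[N+:5][O-:9].COC[C:4]#[CH:7]>>COC[c:4]1[c:2](C2CC2)[n:5][o:9][cH:7]1`. On the left stands `C1CC1[C:2]#[N+:5][O-:9]`, a nitrile oxide: a chain of three atoms, C2, N5 and O9, with a cyclopropyl group on C2, a plus sign drawn on N5 and a minus sign drawn on O9. Beside it stands `COC[C:4]#[CH:7]`, a terminal alkyne. C4 and C7 share the triple bond, C7 carries a hydrogen, and C4 carries the methoxymethyl group. On the right we have `COCc1conc1C1CC1`, a five-membered ring that holds all five of those atoms.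

Now we read the change off the drawing. C2-C4 forms, and O9-C7 forms. The carbon end of the chain meets the alkyne carbon with the group, and the oxygen end meets the alkyne carbon with the hydrogen. If we walk around the new ring, C2 is joined to N5, N5 to O9, O9 to C7, C7 to C4, and C4 back to C2. No pair of bonded atoms comes apart in the drawing. All four members share this plan: the same two bonds form, and the reacting atoms form a ring of five atoms at the transition state. The nitrile oxide partner is identical throughout, and C7 keeps its hydrogen in every member.

What differs is the alkyne partner. We write the four side by side: `[CH:7]#[C:4]COC` for methoxymethyl, `[CH:7]#[C:4]C1CC1` for cyclopropyl, `[CH:7]#[C:4]OC` for methoxy and `[CH:7]#[C:4]C` for methyl. The varied group always hangs on C4, one of the reacting atoms itself, the atom that takes up the new bond to C2. In each product, the group on C4 and the cyclopropyl group on C2 stand on neighbouring ring atoms.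

We can sort the members in two ways from the structures alone. The first sorting goes by the atom bonded to C4. In the methoxy member that atom is oxygen. In the other three it is carbon: a methyl carbon in the methyl member, a methylene carbon in the methoxymethyl member, and a carbon of a three-membered ring in the cyclopropyl member. The second sorting asks whether the group holds oxygen at all. The methoxy and methoxymethyl members each carry one oxygen, one bond from C4 in the first case and two bonds from C4 in the second. The methyl and cyclopropyl members carry none. The cyclopropyl member also has the same kind of ring on both partners.

That is what the drawing offers, and from here we need the calculation. One convention goes on the board at this point: energies are given in electronic energy at ωB97M-V/def2-TZVP//B3LYP-D3(BJ)/def2-SVP in the gas phase and a barrier is counted from the separated molecules, unless something else is named. How high is the climb for each member? We begin with a pair that both have carbon on C4, one with an oxygen in the group and one with a ring. The calculation finds that the barrier in electronic energy above the separated molecules at ωB97M-V/def2-TZVP//B3LYP-D3(BJ)/def2-SVP in the gas phase for the methoxymethyl member, 13.7 kcal/mol, is lower than that for the cyclopropyl member, 15.4 kcal/mol. Next we set the group with oxygen directly on C4 beside the plainest carbon group. In this pair, the barrier in electronic energy above the separated molecules at ωB97M-V/def2-TZVP//B3LYP-D3(BJ)/def2-SVP in the gas phase for the methoxy member, 15.0 kcal/mol, is lower than that for the methyl member, 16.3 kcal/mol. Over the whole set, the board now carries a range of 2.6 kcal/mol between the lowest and the highest value of the barrier in electronic energy above the separated molecules at ωB97M-V/def2-TZVP//B3LYP-D3(BJ)/def2-SVP in the gas phase in the series.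

With four barriers written down, we take the other quantities one at a time. A second convention goes up here: bond orders are Wiberg bond orders in the IAO basis and charges are IAO charges, at B3LYP-D3(BJ)/def2-SVP. The new bonds come next. How far has each one come at the transition state? The transition state is early in all four members. Take the methoxymethyl member: C2-C4 stands at 20% of its change in bond order at the transition state of the methoxymethyl member, and O9-C7 stands at 17% of its change in bond order. In the same member, at the transition state of the methoxymethyl member, C2-C4 and O9-C7 are about equally far along. Turning to the two groups without oxygen, at the transition state of the cyclopropyl member, C2-C4 and O9-C7 are about equally far along, and C2-C4 and O9-C7 are about equally far along at the transition state of the methyl member. The methoxy member has its own pair of values: C2-C4 stands at 21% of its change in bond order at the transition state of the methoxy member, and O9-C7 stands at 17% of its change in bond order.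

What charge do the two alkyne carbons carry at the transition state? We start at C7, the atom with the hydrogen. In rising order of the charge on C7 at the transition state: the methoxy member, -0.29 e; the cyclopropyl member, -0.19 e, and the methyl member, -0.19 e, and the methoxymethyl member, -0.18 e, about the same. At C4, the atom that bears the varied group, the calculation has -0.09 e on C4 at the transition state of the methoxymethyl member and -0.07 e on C4 at the transition state of the cyclopropyl member. Alongside them stand 0.11 e on C4 at the transition state of the methoxy member and -0.06 e on C4 at the transition state of the methyl member. Does the charge on C4 go along with the barrier here?

Among the four members, in two of the three pairs that differ in both, the lower barrier in electronic energy above the separated molecules at ωB97M-V/def2-TZVP//B3LYP-D3(BJ)/def2-SVP in the gas phase goes with the more negative charge on C4 at the transition state, in the other one with the more positive: the two do not go one way together; in one further pair the barrier differs though that charge does not.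

Now the reaction energies. In rising order of the reaction energy in electronic energy between the separate, relaxed molecules of the two sides at ωB97M-V/def2-TZVP//B3LYP-D3(BJ)/def2-SVP in the gas phase: the methoxy member, -87.6 kcal/mol; the methoxymethyl member, -85.3 kcal/mol; the cyclopropyl member, -82.8 kcal/mol, and the methyl member, -82.1 kcal/mol, about the same. Does the reaction energy go along with the barrier here?

Among the four members, in three of the four pairs that differ in both, the lower barrier in electronic energy above the separated molecules at ωB97M-V/def2-TZVP//B3LYP-D3(BJ)/def2-SVP in the gas phase goes with the lower reaction energy between the separate, relaxed molecules of the two sides, in the other one with the higher.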